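`C[SiH:9](C)[C@H:6]1[CH:4]=[CH:2][CH:7]=[C:1]1c1ccccc1F`

Notes to self on the silyl shift. The dimethylsilyl group sits on C6, the lone saturated ring carbon, and C6 also carries one hydrogen. C6 has two ring neighbours: C4, which carries one hydrogen, and C1, which carries the fluorophenyl group. The ring has five carbons. As drawn: `C[SiH:9](C)[C@H:6]1[CH:4]=[CH:2][CH:7]=[C:1]1c1ccccc1F>>C[SiH:9](C)[C@@H:4]1[CH:6]=[C:1](c2ccccc2F)[CH:7]=[CH:2]1`.

As drawn, from left to right, this step is a [1,5]-sigmatropic shift of a silyl group around a cyclopentadiene ring.

Read off the drawing, Si9-C4 forms and Si9-C6 breaks. C6-C1 rises to a double bond. C2-C7 rises to a double bond. C4-C2 drops to a single bond. C7-C1 drops to a single bond.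

The forecaster reasoned that the long and polarizable silicon-carbon bonds would let silicon bridge C6 and C4 with both partial bonds present at once. Diffuse silicon orbitals should help with that. The forecaster argued that the ring would hold C4 and C6 close. The forecaster judged the fluorophenyl group on C1 too remote from both reacting carbons to do more than slightly perturb the barrier. The two methyl groups on silicon should add little. The path should run through one transition state in a single stage. Si9-C6 should lengthen in step with Si9-C4 shortening, with neither bond clearly leading. That transition state should look bridged and lie roughly midway between the two ends. The forecaster also guessed a number for the barrier.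

Now the calculation. Unless something else is named, an energy here is an electronic energy at B3LYP-D3(BJ)/def2-SVP in the gas phase, and a barrier is counted from the minimum at the reactant end of the path. Bond orders are Wiberg bond orders in the IAO basis.

The two bonds to watch are Si9-C4 and Si9-C6: at 1% of the stretch of the path in which the bonds change the electronic energy at B3LYP-D3(BJ)/def2-SVP in the gas phase is 6.7 kcal/mol above the minimum at the reactant end of the path, with Si9-C4 at 2.60 Å (bond order 0.07), Si9-C6 at 1.98 Å (0.72).

How high does the path go? The climb comes out as a barrier in electronic energy above the minimum at the reactant end of the path at B3LYP-D3(BJ)/def2-SVP in the gas phase that comes to 14.9 kcal/mol. Beside it stands a barrier in electronic energy above the minimum at the reactant end of the path at ωB97M-V/def2-TZVP//B3LYP-D3(BJ)/def2-SVP in the gas phase that comes to 13.2 kcal/mol. The blind forecast of 14.0 kcal/mol for the barrier in electronic energy above the minimum at the reactant end of the path at B3LYP-D3(BJ)/def2-SVP in the gas phase came out 0.9 kcal/mol too low, which counts as a hit.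

Where does the transition state lie? The transition state lies at 42% of the stretch of the path in which the bonds change. The blind forecast that the transition state would be central holds: judged by how far the bond changes have come, the transition state is central.

Do Si9-C6 and Si9-C4 change together or one after the other? The forecast that the two bonds would change together along the path holds: along the path Si9-C6 and Si9-C4 change together. Si9-C6 reaches half of its change at 42% of the stretch of the path in which the bonds change, and Si9-C4 reaches half of its change at 43% of that stretch.

How many stages does the path have? The blind forecast that the path would run in one stage holds: the path has a single stage.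

At the saddle point itself, back to Si9-C4 and Si9-C6: at 42% of the stretch of the path in which the bonds change the electronic energy at B3LYP-D3(BJ)/def2-SVP in the gas phase is 14.9 kcal/mol above the minimum at the reactant end of the path, with Si9-C4 at 2.19 Å (bond order 0.38), Si9-C6 at 2.18 Å (0.40).

At 42% of that stretch the path is not yet at its end: the energy there lies 12.1 kcal/mol above the minimum at the product end of the path.

The calculation gives a reaction energy in electronic energy between the minima at the two ends of the path at B3LYP-D3(BJ)/def2-SVP in the gas phase that comes to 2.8 kcal/mol.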